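In `CC/[CH:6]=[N+:1](/C)[CH2-:3]` an ethyl group sits on C6 and a methyl group on N1, while C3 is a bare methylene end. N1 carries the formal plus charge and C3 the formal minus charge. In `C[C:8]#[C:7]C(F)(F)F` a methyl group sits on C8 and a trifluoromethyl group on C7. The whole step is `CC/[CH:6]=[N+:1](/C)[CH2-:3].C[C:8]#[C:7]C(F)(F)F>>CC[C@@H:6]1[N:1](C)[CH2:3][C:7](C(F)(F)F)=[C:8]1C`.

As drawn, from left to right, this step is a 1,3-dipolar cycloaddition of an azomethine ylide to an alkyne.

The new bonds are C6-C8 and C3-C7. The product holds a ring of five atoms.

What barrier should these groups give? The forecaster reasoned that the methyl group on N1 and the ethyl group on C6 would make the dipole a strong nucleophile. It reasoned that the trifluoromethyl group would lower the empty orbital of the alkyne and polarise it. The forecaster thought that the two partners would be a well matched pair. The forecaster judged that the methyl group on C8 would add some cost where C6 would approach and would mildly deactivate the alkyne. It expected a step with a barrier.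

How much energy should the step release? The forecaster argued that turning a triple bond into a ring double bond and quenching a zwitterionic dipole would release a great deal of energy. It expected the cost of the ring to offset this only slightly. The forecaster expected a strongly downhill step.

How high is the barrier in the calculation? What follows is electronic energy at ωB97M-V/def2-TZVP on geometries from B3LYP-D3(BJ)/def2-SVP in the gas phase, with each barrier counted from the complex of the two partners, wherever nothing else is named. The calculation finds a 1.6 kcal/mol barrier in electronic energy above the complex of the two partners at ωB97M-V/def2-TZVP//B3LYP-D3(BJ)/def2-SVP in the gas phase. The blind forecast of 12.0 kcal/mol for the barrier in electronic energy above the complex of the two partners at ωB97M-V/def2-TZVP//B3LYP-D3(BJ)/def2-SVP in the gas phase proved 10.4 kcal/mol too high.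

What happens to that barrier as the kind of energy changes? The first correction is zero-point energy, with a 2.2 kcal/mol barrier in electronic energy with zero-point energy above the complex of the two partners at ωB97M-V/def2-TZVP//B3LYP-D3(BJ)/def2-SVP in the gas phase. The enthalpy of activation is the heat content of the saddle point minus that of its starting point: zero-point and thermal energy are in it, entropy is not. For this quantity the calculation has a 1.3 kcal/mol barrier in enthalpy above the complex of the two partners at ωB97M-V/def2-TZVP//B3LYP-D3(BJ)/def2-SVP in the gas phase. Free energy comes next, where the two standard states give a 3.8 kcal/mol barrier in free energy (harmonic, 1 atm) above the complex of the two partners at ωB97M-V/def2-TZVP//B3LYP-D3(BJ)/def2-SVP in the gas phase and a 3.8 kcal/mol barrier in free energy (harmonic, 1 M) above the complex of the two partners at ωB97M-V/def2-TZVP//B3LYP-D3(BJ)/def2-SVP in the gas phase. Treating the low modes separately gives a 3.2 kcal/mol barrier in free energy (low modes after Grimme, 1 atm) above the complex of the two partners at ωB97M-V/def2-TZVP//B3LYP-D3(BJ)/def2-SVP in the gas phase and a 3.2 kcal/mol barrier in free energy (low modes after Grimme, 1 M) above the complex of the two partners at ωB97M-V/def2-TZVP//B3LYP-D3(BJ)/def2-SVP in the gas phase.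

What do other levels give on the same structures? On the geometries optimised at B3LYP-D3(BJ)/def2-SVP, the saddle point's and those of the minima on both sides, the barrier in electronic energy above the complex of the two partners in the gas phase comes to 1.2 kcal/mol at B3LYP-D3(BJ)/def2-SVP, 1.5 kcal/mol at B3LYP-D3(BJ)/def2-TZVP, 1.4 kcal/mol at M06-2X/6-31G(d), 2.3 kcal/mol at M06-2X/def2-TZVP and 1.6 kcal/mol at ωB97M-V/def2-TZVP. Each can then be set against the first value in that list. To begin, with B3LYP-D3(BJ)/def2-SVP as the reference, B3LYP-D3(BJ)/def2-TZVP//B3LYP-D3(BJ)/def2-SVP moves the barrier, counted from the complex of the two partners, by no more than 0.3 kcal/mol, in electronic energy in the gas phase: the two values count as about the same. Next, with B3LYP-D3(BJ)/def2-SVP as the reference, M06-2X/6-31G(d)//B3LYP-D3(BJ)/def2-SVP moves the barrier, counted from the complex of the two partners, by no more than 0.2 kcal/mol, in electronic energy in the gas phase: the two values count as about the same. Last, with B3LYP-D3(BJ)/def2-SVP as the reference, M06-2X/def2-TZVP//B3LYP-D3(BJ)/def2-SVP gives a barrier, counted from the complex of the two partners, that is 1.1 kcal/mol higher, in electronic energy in the gas phase.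

Four continuum treatments of solvent remain. At B3LYP-D3(BJ)/def2-SVP, in electronic energy, a conductor-like polarizable continuum model of acetonitrile in place of the gas phase moves the barrier, counted from the complex of the two partners, by 0.2 kcal/mol: the two values count as about the same. Then, at B3LYP-D3(BJ)/def2-SVP, in electronic energy, the SMD (solvation model based on density) continuum model of acetonitrile in place of the gas phase moves the barrier, counted from the complex of the two partners, by 0.1 kcal/mol: the two values count as about the same. For the third, at B3LYP-D3(BJ)/def2-SVP, in electronic energy, a conductor-like polarizable continuum model of toluene in place of the gas phase moves the barrier, counted from the complex of the two partners, by 0.1 kcal/mol: the two values count as about the same. For the fourth, at B3LYP-D3(BJ)/def2-SVP, in electronic energy, the SMD (solvation model based on density) continuum model of toluene in place of the gas phase moves the barrier, counted from the complex of the two partners, by 0.1 kcal/mol: the two values count as about the same.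

Where does the step lead? The ring closure comes with a reaction energy of -84.7 kcal/mol in electronic energy between the minima at the two ends of the path at ωB97M-V/def2-TZVP//B3LYP-D3(BJ)/def2-SVP in the gas phase. The calculation also has a reaction energy of -80.0 kcal/mol in electronic energy between the minima at the two ends of the path at B3LYP-D3(BJ)/def2-SVP in the gas phase. The blind forecast of -65.0 kcal/mol for the reaction energy in electronic energy between the minima at the two ends of the path at ωB97M-V/def2-TZVP//B3LYP-D3(BJ)/def2-SVP in the gas phase proved 19.7 kcal/mol too high.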